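`CO[C:8](=[CH2:4])[O:1][CH2:6][C:2]#[C:9]COC(C)=O`

What does putting a benzyl group on C9 in place of an acetoxymethyl group do to this rearrangement?

Let us start with the drawing. Here is the acetoxymethyl member: `CO[C:8](=[CH2:4])[O:1][CH2:6][C:2]#[C:9]COC(C)=O>>CO[C:8]([CH2:4][C:9](COC(C)=O)=[C:2]=[CH2:6])=[O:1]`. The benzyl member carries another group on C9, and its starting material is `C=C(OC)OCC#CCc1ccccc1`.

Now read the atoms along the chain. C8 bears the methoxy group, the methylene end C4 and O1. O1 is joined to the methylene C6, C6 to the alkyne carbon C2, and C2 to the other alkyne carbon, C9. C4-C9 forms and O1-C6 breaks, and the reacting atoms form a ring of six atoms at the transition state. The varied group stands on C9, an atom that gains a bond. In both members a methylene links C9 to the rest of that group: to the ester oxygen in one, to the phenyl ring in the other.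

From these structures the forecaster pictured charge passing from C4 toward C9 at the transition state. It reasoned that a withdrawing group on the carbon beside C9 would help that flow and bring the barrier down a little. The forecaster judged the acetoxymethyl group to be the stronger withdrawer of the two. The forecaster expected the acetoxymethyl member to have the lower barrier, and it expected the gap to be small since a saturated carbon would insulate each group from the reacting atoms.

What follows is electronic energy at ωB97M-V/def2-TZVP on geometries from B3LYP-D3(BJ)/def2-SVP in the gas phase, with each barrier counted from the minimum at the reactant end of the path, wherever nothing else is named. As to the direction of the effect, the blind forecast that the acetoxymethyl member would have the lower barrier does not hold: the barrier in electronic energy above the minimum at the reactant end of the path at ωB97M-V/def2-TZVP//B3LYP-D3(BJ)/def2-SVP in the gas phase for the benzyl member, 21.9 kcal/mol, is lower than that for the acetoxymethyl member, 23.6 kcal/mol. The blind forecast of 1.2 kcal/mol for the gap by which the acetoxymethyl member would lie below the other, both barriers taken in electronic energy above the minimum at the reactant end of the path at ωB97M-V/def2-TZVP//B3LYP-D3(BJ)/def2-SVP in the gas phase, came out 2.9 kcal/mol too large. Going from the benzyl member to the acetoxymethyl member, the barrier in electronic energy above the minimum at the reactant end of the path at ωB97M-V/def2-TZVP//B3LYP-D3(BJ)/def2-SVP in the gas phase of the acetoxymethyl member lies 1.7 kcal/mol above that of the benzyl member.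

Now look at the two transition states. The varied group stands on C9, and the bond to ask about is C4-C9. C4-C9 at the transition state of the acetoxymethyl member, 2.21 Å, is shorter than that bond at the transition state of the benzyl member, 2.30 Å. Then comes O1-C6, the bond that breaks. O1-C6 at the transition state of the benzyl member, 1.75 Å, is longer than that bond at the transition state of the acetoxymethyl member, 1.67 Å.

One convention before going on: the bond orders are of Wiberg's kind, in the IAO basis, at B3LYP-D3(BJ)/def2-SVP. How far have the two bonds come by this point? The mean share of their change in bond order that the two forming and breaking bonds have made at the transition state of the benzyl member, 34%, and that at the transition state of the acetoxymethyl member, 33%, are about the same, and the transition state is early in both members. How evenly do they change? The synchronicity at the transition state of the benzyl member, 0.84, is smaller than that at the transition state of the acetoxymethyl member, 1.00. In the calculation, C4-C9 and O1-C6 are about equally far along at the transition state of the acetoxymethyl member.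

Then there is where each step ends: in the allene `C=C=C(COC(C)=O)CC(=O)OC` for the acetoxymethyl member and in the allene `C=C=C(CC(=O)OC)Cc1ccccc1` for the benzyl member. The reaction energy in electronic energy between the minima at the two ends of the path at ωB97M-V/def2-TZVP//B3LYP-D3(BJ)/def2-SVP in the gas phase for the benzyl member, -41.1 kcal/mol, and that for the acetoxymethyl member, -40.8 kcal/mol, are about the same.

Does the C4-C9 distance at the transition state go along with the barrier here?

In this pair the lower barrier in electronic energy above the minimum at the reactant end of the path at ωB97M-V/def2-TZVP//B3LYP-D3(BJ)/def2-SVP in the gas phase goes with the longer C4-C9 distance at the transition state.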